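`c1ccc(O/[CH:2]=[CH:1]/[CH2:7][O:4][CH:6]=[CH2:3])cc1`

One bond forms here, C3-C2, and one breaks, O4-C7. Around those two, C6-O4 rises to a double bond, C7-C1 rises to a double bond, C3-C6 drops to a single bond, and C1-C2 drops to a single bond.

The starting structure is `c1ccc(O/[CH:2]=[CH:1]/[CH2:7][O:4][CH:6]=[CH2:3])cc1`. Reading along it: the phenoxy group stands on C2, C2 is double-bonded to C1, C1 carries C7, C7 is joined through O4 to C6, and C6 is double-bonded to C3. C2 and C3 are the two ends of that chain, so a ring can close between them. Going round it: C3 to C6, C6 to O4, O4 to C7, C7 to C1, C1 to C2, and C2 back to C3. Every link of the ring is on the list of changes. Written out, the reaction is `c1ccc(O/[CH:2]=[CH:1]/[CH2:7][O:4][CH:6]=[CH2:3])cc1>>c1ccc(O[C@@H:2]([CH2:3][CH:6]=[O:4])[CH:1]=[CH2:7])cc1`. On the product side, C2 holds the phenoxy group, a vinyl group made of C1 and C7, and the methylene carbon C3, which is joined to the aldehyde carbon C6.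

The fork is a matter of name. Both paths carry the same list of bond changes, and the reacting atoms form a ring of six atoms at each transition state: a boat on one path, a chair on the other. The boat path ends in `[CH2:7]=[CH:1][C@H:2]([CH2:3][CH:6]=[O:4])Oc1ccccc1` and the chair path in `[CH2:7]=[CH:1][C@@H:2]([CH2:3][CH:6]=[O:4])Oc1ccccc1`, two drawings that are mirror images; the hand drawn at C2 is arbitrary, as each path gives both enantiomers.

A convention for these notes: bond orders are Wiberg bond orders in the IAO basis and charges are IAO charges, at B3LYP-D3(BJ)/def2-SVP.

Open questions: which path has the lower barrier, and by how much? What differs between the two transition states? Do the two product sides differ in energy?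

Heights come next, and both paths start from `C=COC/C=C/Oc1ccccc1`. Unless something else is named, an energy here is an electronic energy at ωB97M-V/def2-TZVP on geometries from B3LYP-D3(BJ)/def2-SVP in the gas phase, and a barrier is counted from the reactant at its lowest located minimum. Setting the two saddle points side by side, from the boat path to the chair path the barrier in electronic energy above the reactant at its lowest located minimum at ωB97M-V/def2-TZVP//B3LYP-D3(BJ)/def2-SVP in the gas phase goes down by 3.5 kcal/mol, from 35.8 kcal/mol to 32.3 kcal/mol. The chair path is favoured over the boat path, of the paths computed.

Now the two transition states themselves. The two paths are about the same in the share of its change in bond order that C3-C2 has made, the share of its change in bond order that O4-C7 has made, the charge on O4, the charge on C7 and the charge on C2, all at the transition state. The next atom to look at is C3, the methylene end of the vinyl group in the reactant. In the calculation, the charge on C3 at the boat transition state, -0.38 e, is more negative than that at the chair transition state, -0.35 e.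

Which of the two bonds, O4-C7 or C3-C2, has moved further on each path? At the boat transition state, O4-C7 is further along than C3-C2, and O4-C7 is further along than C3-C2 at the chair transition state.

Where along the path do the saddle points stand? The transition state is central in both paths.

Then the product side. The reaction energy in electronic energy between the separate, relaxed molecules of the two sides at ωB97M-V/def2-TZVP//B3LYP-D3(BJ)/def2-SVP in the gas phase on the boat path, -16.8 kcal/mol, and that on the chair path, -16.8 kcal/mol, are about the same.

A second pair of barriers to set beside the first: the barrier in electronic energy above the reactant at its lowest located minimum at B3LYP-D3(BJ)/def2-SVP in the gas phase on the chair path, 26.7 kcal/mol, is lower than that on the boat path, 29.4 kcal/mol.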